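`O=[S@@:1](c1cc(F)cc(F)c1)[O:8][CH2:4][C:5]#[CH:9]`

What sits at the reacting atoms, straight from the drawing: an aryl ring with two fluorines and a doubly bonded oxygen on S1, one hydrogen on C9 and two hydrogens on C4, in `O=[S@@:1](c1cc(F)cc(F)c1)[O:8][CH2:4][C:5]#[CH:9]>>O=[S@:1](c1cc(F)cc(F)c1)([CH:9]=[C:5]=[CH2:4])=[O:8]`. The step drawn here, read from left to right, is a [2,3] rearrangement of a propargyl sulfinate to an allenyl sulfone. On the left, S1 is the sulfur of the sulfinate, with three partners: the aryl ring, the unlabelled oxygen and O8, held by a single bond. Each fluorine stands meta to S1 on the ring. O8 is bonded to the methylene carbon C4, C4 is singly bonded to C5, and C5 ends the chain in a triple bond to the terminal carbon C9. On the right stands the sulfone, where S1 has four partners: the aryl ring, both oxygens and C9. The three carbons form an allene chain with C5 in the middle, C9 on the sulfur end and C4 as the terminal methylene. On the product side C9-S1 is the new bond, and C4-O8 is gone. O8-S1 rises to a double bond, and C5-C4 rises to a double bond. C9-C5 is triple on the left and double on the right. Reaction energies are differences between the reactant and the product, each at its lowest located minimum; the energies are electronic, in the gas phase; both levels are run on one set of geometries, from B3LYP-D3(BJ)/def2-SVP. From B3LYP/def2-SVP to B3LYP-D3(BJ)/def2-SVP this step's reaction energy goes from 0.3 kcal/mol to -1.6 kcal/mol, a shift of -1.9 kcal/mol; the reaction energy's sign turns between the two levels. Over 78 counted steps of this class, the median shift is -2.6 kcal/mol and eight of ten fall between -4.3 kcal/mol and -0.1 kcal/mol; among those counted, this step lies inside that span. As to a further step of the class, take 2.6 kcal/mol off the value at B3LYP/def2-SVP, and the result estimates its reaction energy at B3LYP-D3(BJ)/def2-SVP; the margin is 2.5 kcal/mol (how far the span above reaches from its median); it is the shift's spread that the margin measures: how near either level comes to the true value is another matter. This step by the rule: 0.3 kcal/mol less 2.6 kcal/mol comes to -2.3 kcal/mol; the value computed at B3LYP-D3(BJ)/def2-SVP is -1.6 kcal/mol, a gap of 0.7 kcal/mol, inside the margin. Oxidised sulfur needs a larger basis than def2-SVP. On the same geometries the more reliable ωB97M-V/def2-TZVP gives this step a reaction energy of -13.9 kcal/mol.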